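Start with the drawing, and ask what sits on or next to each atom that will react. In `CS(=O)(=O)[N:9]=[N+:4]=[N-:1]` a methanesulfonyl group stands on N9, at one end of a chain of three nitrogens, and N1 stands bare at the other end. In `[CH:6]#[C:8]Cc1ccc(Br)cc1` the triple bond joins C6 and C8: C6 carries a hydrogen, and C8 carries a methylene group bonded to a bromophenyl ring. Put the two side by side and you have the step as drawn: `CS(=O)(=O)[N:9]=[N+:4]=[N-:1].Brc1ccc(C[C:8]#[CH:6])cc1>>CS(=O)(=O)[n:9]1[n:4][n:1][c:8](Cc2ccc(Br)cc2)[cH:6]1`. Which bonds must be made? N9-C6 forms, and N1-C8 forms. The new ring in the product has five atoms, three nitrogens and two carbons. As drawn, from left to right, this step is a 1,3-dipolar cycloaddition of an azide to an alkyne.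

What would you predict from the drawing alone? The forecaster reasoned that bending two linear partners would cost energy. The forecaster thought that the methanesulfonyl group would pull electron density from the azide and lower its empty orbitals. The forecaster argued that this should narrow the gap to the filled orbital of the alkyne. The forecaster judged the arylmethyl group electronically mild. A barrier somewhat below that of a plain alkyl azide with a plain alkyne was therefore expected. And the energy of the whole step? The forecaster reasoned that a triple bond and a high-energy azide would give way to two strong sigma bonds and an aromatic ring. It concluded that the step should be strongly exothermic.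

Now you need a convention for the numbers. Throughout, energies are given in electronic energy at ωB97M-V/def2-TZVP//B3LYP-D3(BJ)/def2-SVP in the gas phase, unless something else is named, and a barrier is counted from the separated molecules.

How high is the climb, then? The calculation finds a barrier in electronic energy above the separated molecules at ωB97M-V/def2-TZVP//B3LYP-D3(BJ)/def2-SVP in the gas phase that comes to 20.3 kcal/mol. The blind forecast of 23.0 kcal/mol for the barrier in electronic energy above the separated molecules at ωB97M-V/def2-TZVP//B3LYP-D3(BJ)/def2-SVP in the gas phase came out 2.7 kcal/mol too high.

From where else can you count? Move the zero and you get a barrier in electronic energy above the complex of the two partners at ωB97M-V/def2-TZVP//B3LYP-D3(BJ)/def2-SVP in the gas phase that comes to 27.5 kcal/mol. And on the level that supplied the geometries, how far apart do the two zeros lie? Counted from the complex of the two partners the barrier in electronic energy at B3LYP-D3(BJ)/def2-SVP in the gas phase is 10.6 kcal/mol higher than counted from the separated molecules. One caution: in a basis of this size each partner borrows the other's basis functions once the two are close, which lowers the complex and the transition state by a few kcal/mol against the separated molecules (basis-set superposition).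

Now keep every geometry in place and swap the method. What happens to the number? The barrier in electronic energy above the separated molecules in the gas phase, always with the saddle point and the minima on both sides as optimised at B3LYP-D3(BJ)/def2-SVP, comes to 14.4 kcal/mol at B3LYP-D3(BJ)/def2-SVP, 23.2 kcal/mol at M06-2X/def2-TZVP, 14.7 kcal/mol at PBE0-D3(BJ)/def2-SVP and 20.3 kcal/mol at ωB97M-V/def2-TZVP. Take the comparisons one at a time. In electronic energy in the gas phase, the change from B3LYP-D3(BJ)/def2-SVP to M06-2X/def2-TZVP//B3LYP-D3(BJ)/def2-SVP raises the barrier, counted from the separated molecules, by 8.9 kcal/mol. Next, in electronic energy in the gas phase, the change from B3LYP-D3(BJ)/def2-SVP to PBE0-D3(BJ)/def2-SVP//B3LYP-D3(BJ)/def2-SVP moves the barrier, counted from the separated molecules, by 0.3 kcal/mol, which counts as about the same.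

What about the surroundings? Two continuum models come last. Going from the gas phase to a conductor-like polarizable continuum model of toluene at B3LYP-D3(BJ)/def2-SVP, in electronic energy, raises the barrier, counted from the separated molecules, by 1.5 kcal/mol. Then, going from the gas phase to a conductor-like polarizable continuum model of acetonitrile at B3LYP-D3(BJ)/def2-SVP, in electronic energy, raises the barrier, counted from the separated molecules, by 2.6 kcal/mol.

Where does the step lead, once you are over the top? The path has a -58.3 kcal/mol reaction energy in electronic energy between the minima at the two ends of the path at B3LYP-D3(BJ)/def2-SVP in the gas phase. The same path shows a -59.7 kcal/mol reaction energy in electronic energy between the minima at the two ends of the path at ωB97M-V/def2-TZVP//B3LYP-D3(BJ)/def2-SVP in the gas phase. The two sides have a -66.9 kcal/mol reaction energy in electronic energy between the separate, relaxed molecules of the two sides at ωB97M-V/def2-TZVP//B3LYP-D3(BJ)/def2-SVP in the gas phase. The blind forecast of -61.0 kcal/mol for the reaction energy in electronic energy between the separate, relaxed molecules of the two sides at ωB97M-V/def2-TZVP//B3LYP-D3(BJ)/def2-SVP in the gas phase came out 5.9 kcal/mol too high.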